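Question: for the step `[H]/N=C\[N:2](C)[O:5][CH:7]=C>>[H]/N=C\[N+:2](C)([O-:5])[CH:7]=C`, how high is the barrier, and how far does its value depend on the level at which it is evaluated?

Answer. Start with the structures as drawn. In the reactant `[H]/N=C\[N:2](C)[O:5][CH:7]=C`, N2 carries three substituents: a methyl group, the carbon of an imine unit whose nitrogen bears a hydrogen, and the oxygen O5. O5 is in turn bonded to C7, the inner carbon of a vinyl group. In the product `[H]/N=C\[N+:2](C)([O-:5])[CH:7]=C`, the vinyl group sits on N2, which now has four substituents and a formal positive charge, while O5 is bonded to N2 alone and has a formal negative charge. Two bonds change. N2-C7 forms. C7-O5 breaks. The link between N2 and O5 is drawn single on both sides, so the vinyl group moves from the oxygen to the neighbouring nitrogen. At the saddle point the reacting atoms N2, O5 and C7 form a ring of three atoms.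

What does this shift of the vinyl group cost, and where does the charge-separated product lie in energy? An energy needs a convention: the level is B3LYP-D3(BJ)/def2-SVP in the gas phase and the energies are given in electronic energy, unless something else is named; a barrier is counted from the minimum at the reactant end of the path. For the climb to the saddle point, the optimised structures yield a barrier of 62.2 kcal/mol in electronic energy above the minimum at the reactant end of the path at B3LYP-D3(BJ)/def2-SVP in the gas phase. The product end of the path is described by a reaction energy in electronic energy between the minima at the two ends of the path at B3LYP-D3(BJ)/def2-SVP in the gas phase that comes to 36.7 kcal/mol.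

What do other levels say about the same stationary points, each taken as a single point on these optimised geometries? Take away the dispersion correction and keep the basis set; the calculation then gives a barrier of 63.1 kcal/mol in electronic energy above the minimum at the reactant end of the path at B3LYP/def2-SVP//B3LYP-D3(BJ)/def2-SVP in the gas phase. Beside it stands a reaction energy in electronic energy between the minima at the two ends of the path at B3LYP/def2-SVP//B3LYP-D3(BJ)/def2-SVP in the gas phase that comes to 38.7 kcal/mol. As for the difference, going from B3LYP-D3(BJ)/def2-SVP to B3LYP/def2-SVP//B3LYP-D3(BJ)/def2-SVP, in electronic energy in the gas phase, moves the barrier, counted from the minimum at the reactant end of the path, by 0.9 kcal/mol, which counts as about the same.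

Next comes the remaining level, with another functional and another basis set. Here the single points lead to a barrier of 58.9 kcal/mol in electronic energy above the minimum at the reactant end of the path at M06-2X/def2-TZVP//B3LYP-D3(BJ)/def2-SVP in the gas phase. For the two ends of the path one finds a reaction energy in electronic energy between the minima at the two ends of the path at M06-2X/def2-TZVP//B3LYP-D3(BJ)/def2-SVP in the gas phase that comes to 30.8 kcal/mol. Set against the geometry's own level, going from B3LYP-D3(BJ)/def2-SVP to M06-2X/def2-TZVP//B3LYP-D3(BJ)/def2-SVP, in electronic energy in the gas phase, lowers the barrier, counted from the minimum at the reactant end of the path, by 3.3 kcal/mol.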